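In `C[C:1]#[N+:6][O-:7].C[C:2](C)=[N:4]CC#N>>C[C:1]1=[N:6][O:7][C:2](C)(C)[N:4]1CC#N`, two bonds have to be made, C1-N4 and O7-C2, and the multiple bonds C1-N6 and N4-C2 each have to give up one of their bonds. As drawn, from left to right, this step is a 1,3-dipolar cycloaddition of a nitrile oxide to an imine. The nitrile oxide `C[C:1]#[N+:6][O-:7]` carries a methyl group on C1, which is triply bonded to N6. N6 bears a formal positive charge, and O7, the terminal oxygen on N6, bears a formal negative charge. The imine `C[C:2](C)=[N:4]CC#N` has its carbon-nitrogen double bond between C2 and N4. C2 bears two methyl groups and N4 bears a cyanomethyl group, whose methylene carbon links N4 to the cyano group. That cyano group lies outside the reacting atoms and stands unchanged on both sides of the reaction as drawn. C1 and O7 are the two ends of the three-atom chain of the nitrile oxide, and C2 and N4 are the two atoms of the double bond of the imine. C1 joins N4 and O7 joins C2, and at the saddle point the reacting atoms form a ring of five atoms. C1-N6 drops from a triple to a double bond, and N4-C2 drops to a single bond. The product `C[C:1]1=[N:6][O:7][C:2](C)(C)[N:4]1CC#N` holds a new five-membered ring of C1, N6, O7, C2 and N4. In that ring C1 bears its methyl group and a double bond to N6, C2 bears O7 and its two methyl groups, and N4 bears the cyanomethyl group. N6 and O7 are uncharged in the product. Counted from the separated molecules: electronic energies, gas phase, geometries from B3LYP-D3(BJ)/def2-SVP throughout. This step's barrier is 14.7 kcal/mol at M06-2X/def2-TZVP and 11.6 kcal/mol at ωB97M-V/def2-TZVP: it moves by -3.1 kcal/mol. In its class, 66 steps computed alike, the same change comes to -2.7 kcal/mol in the median and to between -3.3 kcal/mol and -1.7 kcal/mol in eight of ten: this step lies inside that span. A next step of this class computed alike: its barrier at M06-2X/def2-TZVP plus the class's median, give or take 1.0 kcal/mol, is what to expect at ωB97M-V/def2-TZVP: it held in eight of ten or more of these steps. This step's own sum, 12.0 kcal/mol, misses its barrier at ωB97M-V/def2-TZVP by 0.4 kcal/mol: within the allowance; with nothing added the two barriers lie 3.1 kcal/mol apart; this step is one of the 66 steps counted.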